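I read the drawing before anything else. Here is the acetyl member: `CC(=O)c1cc(C)[c:1]([N:8]=[N+:3]=[N-:2])[n:5]c1>>CC(=O)c1cc(C)[c:1]2[n:5](c1)[n:2][n:3][n:8]2`. C1 carries the azide chain. N8 is bonded to C1, N3 is the middle nitrogen and N2 is the end of the chain. N5 is the ring nitrogen next to C1. A methyl group sits on the other ring carbon next to C1. One bond forms as drawn, N5-N2, so a new ring closes across C1 and N5.

Now the second member: `CC(=O)N(C)c1c[n:5][c:1]([N:8]=[N+:3]=[N-:2])c(C)c1`. I see one change. The acetyl group gives way to the acetyl(methyl)amino group. Both groups sit on the same ring carbon, para to C1 and meta to N5. That carbon is no reacting atom, and it stands next to none. So any effect has to reach the reacting atoms from further off.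

What would a forecaster make of this from the structures alone? The forecaster reasoned that the lone pair on N5 would attack N2. It reasoned that a ring poorer in electrons would make N5 a weaker nucleophile. The acetyl group was thought to pull density out of the ring. The forecaster expected the amide nitrogen to feed some density into it. The forecaster argued that the meta position would mute conjugation with N5. It expected the acetyl(methyl)amino member to have the lower barrier, by a gap that it named.

Now I need energies. The setting, unless another is named: electronic energy, ωB97M-V/def2-TZVP//B3LYP-D3(BJ)/def2-SVP, the gas phase, with a barrier measured from the reactant at its lowest located minimum. The blind forecast that the acetyl(methyl)amino member would have the lower barrier does not hold: the barrier in electronic energy above the reactant at its lowest located minimum at ωB97M-V/def2-TZVP//B3LYP-D3(BJ)/def2-SVP in the gas phase for the acetyl member, 19.7 kcal/mol, is lower than that for the acetyl(methyl)amino member, 21.5 kcal/mol.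

Now the size of the gap. The blind forecast of 1.5 kcal/mol for the gap by which the acetyl(methyl)amino member would lie below the other, both barriers taken in electronic energy above the reactant at its lowest located minimum at ωB97M-V/def2-TZVP//B3LYP-D3(BJ)/def2-SVP in the gas phase, came out 3.3 kcal/mol too large. I keep the plain difference in view: the barrier in electronic energy above the reactant at its lowest located minimum at ωB97M-V/def2-TZVP//B3LYP-D3(BJ)/def2-SVP in the gas phase of the acetyl(methyl)amino member lies 1.8 kcal/mol above that of the acetyl member.

Next I go to the two transition states and set them side by side. The bond to ask about is N5-N2, the one drawn as new. By bond order is meant the Wiberg bond order in the IAO basis, at B3LYP-D3(BJ)/def2-SVP. The two members are about the same in the N5-N2 distance and the share of its change in bond order that N5-N2 has made, all at the transition state.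

Where on the path do these saddle points stand? I look at both members at once. The transition state is early in both members.

Where does the step end? I compare the closed products with their open azides. The reaction energy in electronic energy between the reactant and the product, each at its lowest located minimum at ωB97M-V/def2-TZVP//B3LYP-D3(BJ)/def2-SVP in the gas phase for the acetyl member, -4.7 kcal/mol, and that for the acetyl(methyl)amino member, -4.5 kcal/mol, are about the same.

One check remains, the barriers at the level of the geometry itself. The barrier in electronic energy above the reactant at its lowest located minimum at B3LYP-D3(BJ)/def2-SVP in the gas phase for the acetyl member, 20.0 kcal/mol, is lower than that for the acetyl(methyl)amino member, 21.7 kcal/mol.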